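In `[CH2:6]=[N+:7]1[N-:5]C(=O)CC1(C)C`, a five-membered ring, N7 carries the formal positive charge, the exocyclic methylene carbon C6 and a ring carbon bearing two methyl groups. N5, its ring neighbour, carries the formal negative charge and is bonded to a carbonyl carbon. In the imine `C/[CH:3]=[N:2]/C`, C3 carries a methyl group and a hydrogen, and N2 carries a methyl group. As drawn, the step reads `CC1(C)CC(=O)[N-:5][N+:7]1=[CH2:6].C/[CH:3]=[N:2]/C>>CC1(C)CC(=O)[N:5]2[N:7]1[CH2:6][N:2](C)[C@@H:3]2C`. As drawn, from left to right, this step is a 1,3-dipolar cycloaddition of an azomethine imine to an imine. Two bonds form, C6-N2 and N5-C3. C6-N7 drops to a single bond, and N2-C3 drops to a single bond. The saddle point considered here has the endo shape. How high does it stand? From which starting point is its height counted, and what becomes of the number when the method or the surroundings change?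

Unless the sentence names something else, read every energy as electronic energy at ωB97M-V/def2-TZVP on geometries from B3LYP-D3(BJ)/def2-SVP in the gas phase and every barrier as measured from the separated molecules. The calculation gives the step a barrier of 14.9 kcal/mol at ωB97M-V/def2-TZVP//B3LYP-D3(BJ)/def2-SVP in the gas phase, in electronic energy, above the separated molecules.

The two molecules can also meet in a complex, a minimum at the reactant end of the path, and this minimum is a starting point of its own. From there the same saddle point carries a barrier of 23.7 kcal/mol at ωB97M-V/def2-TZVP//B3LYP-D3(BJ)/def2-SVP in the gas phase, in electronic energy, above the complex of the two partners. For the gap between the two zeros, counted from the complex of the two partners the barrier in electronic energy at B3LYP-D3(BJ)/def2-SVP in the gas phase is 11.8 kcal/mol higher than counted from the separated molecules. The depth of the complex is no sharp number here: in a double-zeta basis close partners borrow each other's basis functions, and that lowers both the complex and the transition state by a few kcal/mol against the separated molecules.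

The structures can stay fixed while the electronic method changes. What happens then to the count from the separated molecules? Level after level on the same structures (the saddle point and the minima on both sides, from B3LYP-D3(BJ)/def2-SVP), the barrier in electronic energy above the separated molecules in the gas phase reads 11.2 kcal/mol at B3LYP-D3(BJ)/def2-SVP, 13.8 kcal/mol at M06-2X/6-311+G(d,p), 16.1 kcal/mol at M06-2X/def2-TZVP, 9.0 kcal/mol at PBE0-D3(BJ)/def2-SVP and 14.9 kcal/mol at ωB97M-V/def2-TZVP. Each value can be set against the method that supplied the geometries. On that comparison, from B3LYP-D3(BJ)/def2-SVP to M06-2X/6-311+G(d,p)//B3LYP-D3(BJ)/def2-SVP the barrier, counted from the separated molecules, rises by 2.6 kcal/mol; both barriers are in electronic energy in the gas phase. Likewise, from B3LYP-D3(BJ)/def2-SVP to M06-2X/def2-TZVP//B3LYP-D3(BJ)/def2-SVP the barrier, counted from the separated molecules, rises by 4.9 kcal/mol; both barriers are in electronic energy in the gas phase. In the opposite direction, from B3LYP-D3(BJ)/def2-SVP to PBE0-D3(BJ)/def2-SVP//B3LYP-D3(BJ)/def2-SVP the barrier, counted from the separated molecules, falls by 2.2 kcal/mol; both barriers are in electronic energy in the gas phase.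

What of the medium around the molecules? Two solvents, each in two continuum models, supply four further shifts. For the first solvent, going from the gas phase to a conductor-like polarizable continuum model of acetonitrile at B3LYP-D3(BJ)/def2-SVP, in electronic energy, raises the barrier, counted from the separated molecules, by 4.8 kcal/mol, and going from the gas phase to the SMD (solvation model based on density) continuum model of acetonitrile at B3LYP-D3(BJ)/def2-SVP, in electronic energy, raises the barrier, counted from the separated molecules, by 3.7 kcal/mol. For the second, going from the gas phase to a conductor-like polarizable continuum model of toluene at B3LYP-D3(BJ)/def2-SVP, in electronic energy, raises the barrier, counted from the separated molecules, by 2.4 kcal/mol, and going from the gas phase to the SMD (solvation model based on density) continuum model of toluene at B3LYP-D3(BJ)/def2-SVP, in electronic energy, raises the barrier, counted from the separated molecules, by 1.5 kcal/mol.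

The path ends in `C[C@H]1N(C)CN2N1C(=O)CC2(C)C`, a bicyclic molecule of two five-membered rings that share a nitrogen-nitrogen bond. The step has a -24.3 kcal/mol reaction energy at ωB97M-V/def2-TZVP//B3LYP-D3(BJ)/def2-SVP in the gas phase, in electronic energy, between the minima at the two ends of the path. It also has a -19.6 kcal/mol reaction energy at B3LYP-D3(BJ)/def2-SVP in the gas phase, in electronic energy, between the minima at the two ends of the path.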